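`C[N:2]=[N+:8]=[N-:3].Fc1c(F)c(F)c([C:9]#[CH:1])c(F)c1F>>C[n:2]1[n:8][n:3][c:9](-c2c(F)c(F)c(F)c(F)c2F)[cH:1]1`

`C[N:2]=[N+:8]=[N-:3].O=[N+]([O-])c1cccc([C:9]#[CH:1])c1>>C[n:2]1[n:8][n:3][c:9](-c2cccc([N+](=O)[O-])c2)[cH:1]1`

The pair shown is made of two reactions of a single class: from left to right as drawn, a 1,3-dipolar cycloaddition of an azide to an alkyne each time.

The pentafluorophenyl member and the 3-nitrophenyl member share one left-hand partner, methyl azide, whose chain N2, N8, N3 carries the methyl group on N2, a formal positive charge on N8 and a formal negative charge on N3. The second partner on the left-hand side is in each case a terminal alkyne: C1 bears a hydrogen atom, C9 bears an aryl group, and a triple bond joins the two carbons. The right-hand side of each member is a single molecule with a triazole ring of five atoms, in the sequence N2, N8, N3, C9, C1. Two bonds are new on the right-hand side: N2-C1 and N3-C9. No bond between two labelled atoms is gone; the triple bond C1-C9 and the two bonds of the azide chain, N2-N8 and N8-N3, are now bonds of the ring, and the formal charges on N8 and N3 are absent. The group that is changed is the aryl group on C9. In the pentafluorophenyl member it is a benzene ring with fluorine on all five free positions; in the 3-nitrophenyl member it is a benzene ring with one nitro group, on the ring carbon meta to the bond to C9. On each side of both reactions the aryl ring stands directly on C9, an atom whose bonds change, and its fluorine atoms or its nitro group lie further off.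

In the solvent model no structure is relaxed again: reactants and products stand as optimised in the gas phase; either member's reaction energy is a difference between the separate, relaxed molecules of the two sides: right-hand side less left-hand side; two reaction energies within 1.0 kcal/mol of each other are too close to call; otherwise the more negative one is named as the lower; neither the kind of energy nor the level changes: each number is an electronic reaction energy at B3LYP-D3(BJ)/def2-SVP.

In the gas phase, -75.5 kcal/mol is computed as the reaction energy of the pentafluorophenyl member, -77.6 kcal/mol as that of the 3-nitrophenyl member: a difference of 2.1 kcal/mol, and the 3-nitrophenyl member lies lower.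

In a conductor-like polarizable continuum model of acetonitrile the pentafluorophenyl member shows a reaction energy of -77.5 kcal/mol, the 3-nitrophenyl member one of -79.2 kcal/mol; the two differ by 1.7 kcal/mol, with the 3-nitrophenyl member the lower.

Subtracting the pentafluorophenyl member's reaction energy from the 3-nitrophenyl member's gives the energy of a formal exchange: the 3-nitrophenyl member's reaction forwards, the pentafluorophenyl member's backwards.

The step from the gas phase to the conductor-like model of acetonitrile changes the reaction energy of the pentafluorophenyl member by -2.0 kcal/mol and that of the 3-nitrophenyl member by -1.6 kcal/mol: the difference goes from -2.1 kcal/mol to -1.7 kcal/mol, a change of 0.4 kcal/mol.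

For this class the count runs over 420 pairs, which draw on 327 reactions: signs aside, the median is 1.2 kcal/mol for a reaction energy's shift and 0.4 kcal/mol for a difference's change, and 1.0 kcal/mol bounds the change in eight pairs out of ten; 264 pairs can be ranked in the gas phase, and in the conductor-like model of acetonitrile the ranking is unchanged in 215, reversed in 1 and lost, as too close, in 48; this pair was itself counted.

In the case of one more pair from this class, estimate the difference in the conductor-like model of acetonitrile by the one in the gas phase; eight times out of ten the two lie within 1.0 kcal/mol; in 215 of the 264 ranked pairs the lower member stays the same; the 0.4 kcal/mol of a difference compares with 1.2 kcal/mol for a reaction energy on its own: at least double; what is measured is the change of medium, not the error of the continuum model.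

This pair's own difference changes by 0.4 kcal/mol between the two settings, within the rule's 1.0 kcal/mol; the ranking is the same both times: the 3-nitrophenyl member lies lower in the gas phase and in the conductor-like model of acetonitrile.

How often such an estimate holds was counted on some computed cases of the class; for further cases it may hold less often.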